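`CC[C@@:6]1(C(F)F)[CH2:7][C:2](=O)[O:5]1>>CC[C:6](C(F)F)=[O:5].O=[C:2]=[CH2:7]`

`CC[C@@:6]1(c2ccccc2OC)[CH2:7][C:2](=O)[O:5]1>>CC[C:6](c1ccccc1OC)=[O:5].O=[C:2]=[CH2:7]`

The pair shown is made of two reactions of a single class: each time, from left to right as drawn, a [2+2] cycloreversion of a beta-lactone to a ketene and a carbonyl compound.

One group separates the two structures: the group on C6 is difluoromethyl in the difluoromethyl member, and in the 2-methoxyphenyl member it is an aromatic ring with a methoxy group beside its point of attachment. Each left-hand side is one molecule, a four-membered lactone with an ethyl group and the varied group on the same ring carbon. That ring is made up of C6, C7, C2 and O5, in this sequence, and C2 bears the carbonyl oxygen outside the ring. Each right-hand side is two molecules: a ketone, in which C6 bears the ethyl group and the varied group, and ketene, which holds no part of the varied group and is identical in both reactions.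

In both reactions C7-C6 breaks and O5-C2 breaks. C6-O5 rises to a double bond, the carbonyl of the ketone, and C7-C2 rises to a double bond, the carbon-carbon bond of ketene.

On both sides the varied group is attached directly to C6, an atom whose bonds change: a ring carbon on the left-hand side, the carbonyl carbon of the ketone on the right-hand side. In the difluoromethyl member the atom bound to C6 bears the two fluorines. In the 2-methoxyphenyl member the atom bound to C6 is an aromatic carbon, and the methoxy group stands on the aromatic carbon next to it.

One definition serves both members: right-hand side less left-hand side, taken between the separate, relaxed molecules of the two sides; lower means more negative or less positive, and a lower member is named only where the two differ by more than 1.0 kcal/mol; the reaction energies compared are electronic ones, from the single level B3LYP-D3(BJ)/def2-SVP; structures are not part of the comparison: reactants and products are the gas-phase ones in both media.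

Taken in the gas phase, the reaction energy is 32.1 kcal/mol in the difluoromethyl member's case and 28.5 kcal/mol in the 2-methoxyphenyl member's; the 2-methoxyphenyl member's reaction energy is the lower of the two, by 3.6 kcal/mol.

In a conductor-like polarizable continuum model of acetonitrile the reaction energy of the difluoromethyl member is 32.9 kcal/mol and that of the 2-methoxyphenyl member 28.1 kcal/mol, so that the 2-methoxyphenyl member lies 4.8 kcal/mol lower.

The 2-methoxyphenyl member's reaction energy less the difluoromethyl member's equals the energy of an exchange on paper, in which the 2-methoxyphenyl member's reaction runs forwards and the difluoromethyl member's backwards.

On going from the gas phase to the conductor-like model of acetonitrile the reaction energy of the difluoromethyl member shifts by +0.8 kcal/mol, the one of the 2-methoxyphenyl member by -0.4 kcal/mol; the difference between the two changes by 1.2 kcal/mol, from -3.6 kcal/mol to -4.8 kcal/mol.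

Within the class (170 counted pairs from 138 reactions), signs aside, the median is 0.4 kcal/mol for a reaction energy's shift and 0.5 kcal/mol for a difference's change, and 1.0 kcal/mol bounds the change in eight pairs out of ten; of 136 pairs with a lower member in the gas phase, that member is still the lower in the conductor-like model of acetonitrile in 129, the other one in none, and the call is too close in 7; the pairs counted for the class include this pair.

Looking ahead to the next pair of this class, take the difference in the conductor-like model of acetonitrile to be its value in the gas phase: within 1.0 kcal/mol of that value eight times out of ten; of the 136 ranked pairs the ranking survives in 129; for a single reaction energy the median shift, 0.4 kcal/mol, is not above the 0.5 kcal/mol by which a difference changes; agreement between the two settings is counted; the accuracy of the continuum model is a separate matter.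

The rule, applied to this pair, misses by 1.2 kcal/mol, outside the 1.0 kcal/mol allowed; in the gas phase as in the conductor-like model of acetonitrile, the lower reaction energy belongs to the 2-methoxyphenyl member.

How often such an estimate holds was counted on some computed cases of the class; for further cases it may hold less often.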